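Look at what the forecaster had in front of it, and at what it lacked. It saw the drawn structures, the bonds that change, the level and the medium. It saw no number from any calculation. You start from the same place today, with the reaction as drawn: `[Cl:4][C:3][Cl:2].FC(F)(F)[C:9]#[C:5]Cc1ccccc1>>FC(F)(F)[C:9]1=[C:5](Cc2ccccc2)[C@:3]1([Cl:4])[Cl:2]`. The step drawn here, read from left to right, is an addition of a singlet carbene to an alkyne (a cyclopropene forms). Partner A is `[Cl:4][C:3][Cl:2]`, which bears Cl2, C3 and Cl4, and partner B is `FC(F)(F)[C:9]#[C:5]Cc1ccccc1`, which bears C5 and C9.

Read the drawing with care. Partner A is one carbon, C3, with two chlorine atoms, Cl2 and Cl4. Partner B has a triple bond between C5 and C9. The trifluoromethyl group stands on C9, and the benzyl group stands on C5. Two bonds form, C3-C5 and C3-C9. The product is drawn with a three-membered ring.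

What would you reason from that? The forecaster expected the carbene to approach the triple bond sideways and unsymmetrically. The forecaster reasoned that partner A would act as an electrophile and would lean toward the richer end of the triple bond. It reasoned, probably mistakenly, that the trifluoromethyl group would make C9 the poor end and that the benzyl group would leave C5 the richer carbon; the usual polarity of such an alkyne is the reverse, with C9 the richer end. C3 was therefore expected to stand closer to C5 than to C9 at the transition state.

And the barrier? The forecaster judged that the triple bond would hold its electrons tightly and that the trifluoromethyl group would deactivate it further. It reasoned that the chlorine atoms would make the carbene stabilised and selective. The forecaster concluded that these effects would give a definite barrier above the weakly bound complex.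

What about the look of the transition state? The forecaster argued that the step would release a great deal of energy and that the bonds at the saddle would still be long. It concluded that the transition state would look like the reactants and would be early.

Now turn to the calculation, starting at the saddle point, a structure with a single imaginary frequency of 296i cm-1. The optimised geometry has C3-C5 at 2.14 Å at the transition state. The forecast of 2.15 Å for C3-C5 is 0.01 Å longer than the calculated value and counts as a hit. For the bond to C9, the same structure has C3-C9 at 2.64 Å. The forecast of 2.55 Å for C3-C9 is 0.09 Å shorter than the calculated value and counts as a hit. Compare the ring of the product, with C3-C5 at 1.47 Å at the product end of the path and C3-C9 at 1.46 Å.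

How high is the climb to that saddle point? Unless something else is named, an energy here is an electronic energy at M06-2X/def2-TZVP on geometries from B3LYP-D3(BJ)/def2-SVP in the gas phase, and a barrier is counted from the complex of the two partners. Here you can watch the figure across several methods: with the saddle point and the minima on both sides kept as optimised at B3LYP-D3(BJ)/def2-SVP, the barrier in electronic energy above the complex of the two partners in the gas phase comes to 4.1 kcal/mol at B3LYP-D3(BJ)/def2-SVP, 4.0 kcal/mol at B3LYP/6-31G(d), 6.8 kcal/mol at M06-2X/6-311+G(d,p), 5.2 kcal/mol at M06-2X/6-31G(d) and 7.8 kcal/mol at M06-2X/def2-TZVP. The blind forecast of 10.0 kcal/mol for the barrier in electronic energy above the complex of the two partners at M06-2X/def2-TZVP//B3LYP-D3(BJ)/def2-SVP in the gas phase lies 2.2 kcal/mol over the calculated value. Across the whole step, the path shows a reaction energy in electronic energy between the minima at the two ends of the path at M06-2X/def2-TZVP//B3LYP-D3(BJ)/def2-SVP in the gas phase that comes to -64.5 kcal/mol.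

Which way does charge move on the way up? Begin with the frontier orbitals, where partner A has the LUMO of partner A at -3.4 eV at B3LYP-D3(BJ)/def2-SVP and partner B has the HOMO of partner B at -7.1 eV at B3LYP-D3(BJ)/def2-SVP. The gap from the HOMO of partner B to the LUMO of partner A at B3LYP-D3(BJ)/def2-SVP, 3.7 eV, is smaller than the gap from the HOMO of partner A to the LUMO of partner B at B3LYP-D3(BJ)/def2-SVP, 6.4 eV. For the charges and for the bonds, one convention applies: the bond orders are of Wiberg's kind, in the IAO basis and the charges are IAO charges, at B3LYP-D3(BJ)/def2-SVP. With that settled, partner A has taken up 0.07 e of charge at the transition state.

How far have the bonds come at the saddle point? The structure has C3-C5 with a bond order of 0.29 at the transition state, C3-C9 with a bond order of 0.23 and C9-C5 with a bond order of 2.49. Look also at the motion across the saddle: C3-C5 makes up 81% of the stretching of the two forming bonds in the imaginary mode, and C3-C9 makes up 19% of the stretching of the two forming bonds in the imaginary mode. Along the path the bonds change in one stage. The two forming bonds have made 25% of their change in bond order on average at the transition state. The blind forecast that the transition state would be early holds: the saddle point is early.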